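`Brc1ccc(/[CH:6]=[S+:4]/[O-:5])cc1.CS[CH:2]=[CH2:9]`

We read the groups off the board first. One partner carries a bromophenyl ring on C6, and C6 is double-bonded to S4, which bears O5. S4 has a formal positive charge and O5 a formal negative one. The other partner has a methylthio group on C2, and C2 is double-bonded to the methylene end C9. The whole step as drawn is `Brc1ccc(/[CH:6]=[S+:4]/[O-:5])cc1.CS[CH:2]=[CH2:9]>>CS[C@H:2]1[O:5][S:4][C@H:6](c2ccc(Br)cc2)[CH2:9]1`.

The step drawn here, read from left to right, is a 1,3-dipolar cycloaddition of a sulfine (a thiocarbonyl oxide) to an alkene.

Reading across the arrow, C6-C9 forms and O5-C2 forms, so a five-membered ring closes through C2, O5, S4, C6 and C9. C6-S4 drops to a single bond, and so does C9-C2.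

How high is the climb, and how far down does the step lead? From the structures alone, the forecaster judged the sulfine a moderate dipole and the vinyl sulfide a moderate dipolarophile. It expected a barrier in the range of ordinary polar cycloadditions. The forecaster reasoned that the weak carbon-sulfur pi bond of the sulfine should make the trade of pi bonds for sigma bonds quite favorable. It expected the weak sulfur-oxygen single bond in the ring and the lost aryl conjugation to temper that trade. It expected a clearly exothermic step.

For our bookkeeping, barriers are counted from the separated molecules; unless something else is named they are given in electronic energy, in the gas phase, at ωB97M-V/def2-TZVP//B3LYP-D3(BJ)/def2-SVP. This step's numbers are for its exo transition state. The calculation finds an 11.8 kcal/mol barrier in electronic energy above the separated molecules at ωB97M-V/def2-TZVP//B3LYP-D3(BJ)/def2-SVP in the gas phase. On the height of the climb, the blind forecast of 16.0 kcal/mol for the barrier in electronic energy above the separated molecules at ωB97M-V/def2-TZVP//B3LYP-D3(BJ)/def2-SVP in the gas phase was 4.2 kcal/mol too high.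

Now we walk through the kinds of energy, keeping the same zero. Next on the board is a 13.5 kcal/mol barrier in electronic energy with zero-point energy above the separated molecules at ωB97M-V/def2-TZVP//B3LYP-D3(BJ)/def2-SVP in the gas phase. Then comes a 12.7 kcal/mol barrier in enthalpy above the separated molecules at ωB97M-V/def2-TZVP//B3LYP-D3(BJ)/def2-SVP in the gas phase. Free energy is the next kind, and there we write down a 27.2 kcal/mol barrier in free energy (harmonic, 1 atm) above the separated molecules at ωB97M-V/def2-TZVP//B3LYP-D3(BJ)/def2-SVP in the gas phase.

The treatment of low modes after Grimme gives each vibration an entropy between that of a harmonic oscillator and that of a free rotor, closer to the rotor the softer the vibration, while zero-point energy and enthalpy stay harmonic. With that treatment we have a 27.6 kcal/mol barrier in free energy (low modes after Grimme, 1 atm) above the separated molecules at ωB97M-V/def2-TZVP//B3LYP-D3(BJ)/def2-SVP in the gas phase. Changing the standard state gives a 25.3 kcal/mol barrier in free energy (harmonic, 1 M) above the separated molecules at ωB97M-V/def2-TZVP//B3LYP-D3(BJ)/def2-SVP in the gas phase. Both changes at once give a 25.7 kcal/mol barrier in free energy (low modes after Grimme, 1 M) above the separated molecules at ωB97M-V/def2-TZVP//B3LYP-D3(BJ)/def2-SVP in the gas phase.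

Where else can the count start? The two partners also form a complex, the minimum at the reactant end of the path. From that minimum we write down an 18.7 kcal/mol barrier in electronic energy above the complex of the two partners at ωB97M-V/def2-TZVP//B3LYP-D3(BJ)/def2-SVP in the gas phase. Beside it goes a 22.0 kcal/mol barrier in free energy (harmonic, 1 atm) above the complex of the two partners at ωB97M-V/def2-TZVP//B3LYP-D3(BJ)/def2-SVP in the gas phase. With the low modes treated as before, we have a 20.8 kcal/mol barrier in free energy (low modes after Grimme, 1 atm) above the complex of the two partners at ωB97M-V/def2-TZVP//B3LYP-D3(BJ)/def2-SVP in the gas phase.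

That leaves the far end of the step. The step has a -37.6 kcal/mol reaction energy in electronic energy between the separate, relaxed molecules of the two sides at ωB97M-V/def2-TZVP//B3LYP-D3(BJ)/def2-SVP in the gas phase. The blind forecast of -27.0 kcal/mol for the reaction energy in electronic energy between the separate, relaxed molecules of the two sides at ωB97M-V/def2-TZVP//B3LYP-D3(BJ)/def2-SVP in the gas phase was 10.6 kcal/mol too high. The path has a -30.7 kcal/mol reaction energy in electronic energy between the minima at the two ends of the path at ωB97M-V/def2-TZVP//B3LYP-D3(BJ)/def2-SVP in the gas phase. The geometry level gives a -32.4 kcal/mol reaction energy in electronic energy between the minima at the two ends of the path at B3LYP-D3(BJ)/def2-SVP in the gas phase.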